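The forecaster's first thought, seeing the two drawings side by side, was that this should be an exchange of two oxygen substituents between neighbouring atoms. Let us put the drawings on the board ourselves. The reactant is `C[O:3][CH2:2][N:4](N)[OH:9]` and the product is `C[O:3][N:4](N)[CH2:2][OH:9]`. In the reactant the methoxy oxygen O3 is bonded to the methylene carbon C2, and the hydroxyl oxygen O9 is bonded to N4. In the product O3 is bonded to N4 and O9 is bonded to C2. So C2-O3 breaks and N4-O9 breaks, while N4-O3 forms and C2-O9 forms. The reacting atoms C2, O3, N4 and O9 make a ring of four atoms at the transition state.

Now the forecaster's line of thought. The forecaster reasoned that a ring of four reacting atoms should give poor overlap, since two sigma bonds would have to be partly broken while two new ones are partly made at the opposite corners. It thought that the lone pairs on the two oxygens could ease the developing partial charges somewhat, and it thought that the amino group on N4 might help a little. The forecaster concluded that none of this would remove the cost of the ring, so it expected a barrier out of reach at ordinary temperatures. The forecaster argued that the two sides should be close in energy, since each side would hold one carbon-oxygen bond and one nitrogen-oxygen bond. The forecaster inferred that the transition state should therefore be central, with all four ring bonds at intermediate lengths. For the two breaking bonds the forecaster assumed a stretch in proportion to the normal length, so it expected N4-O9 to be the shorter of the two at the saddle point.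

We turn to the calculation, geometry before energy. The saddle point that the calculation gives has N4-O3 at 2.19 Å and C2-O9 at 1.87 Å and N4-O9 at 2.16 Å and C2-O3 at 1.83 Å at the transition state. For what these distances mean in bonding terms we need a convention: the bond orders are of Wiberg's kind, in the IAO basis and the charges are IAO charges, at B3LYP-D3(BJ)/def2-SVP on the data set's geometries. On the two breaking bonds, the bond order of N4-O9 at the transition state, 0.22, is smaller than that of C2-O3, 0.44. On the two forming bonds, the bond order of N4-O3 at the transition state, 0.21, is smaller than that of C2-O9, 0.43. Counted as shares of each bond's own change, N4-O9 has made 80% of its change in bond order at the transition state, and N4-O3 has made 18% of its change in bond order. For the two bonds at carbon, C2-O3 has made 57% of its change in bond order, and C2-O9 has made 43% of its change in bond order. Over the whole ring, the four forming and breaking bonds have made 50% of their change in bond order on average, and the calculation gives a synchronicity of 0.75 at the transition state. The charges on the two oxygens come out as -0.70 e on O9 at the transition state and -0.50 e on O3.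

Now we need energies, and a word on how we count them: barriers are counted from the reactant as the data set optimised it on its own; unless something else is named they are given in electronic energy, in the gas phase, at B3LYP-D3/TZVP. The energies are the RGD1 data set's own, at B3LYP-D3/TZVP; the set assigned the saddle point to this reaction with a trained classifier and reports no path followed from it at a DFT level; bond orders and charges are ours, at B3LYP-D3(BJ)/def2-SVP on the data set's geometries. For the forward direction the calculation gives a barrier of 56.2 kcal/mol in electronic energy at B3LYP-D3/TZVP in the gas phase (above the reactant as the data set optimised it on its own). Between the two sides the calculation gives a reaction energy of -1.0 kcal/mol in electronic energy at B3LYP-D3/TZVP in the gas phase (between the molecules of the two sides, each as the data set optimised it on its own). For the way back the calculation gives a 57.2 kcal/mol reverse barrier in electronic energy at B3LYP-D3/TZVP in the gas phase (above the product as the data set optimised it on its own).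

That leaves the verdicts, item by item. On the height of the barrier: the blind forecast of 50.0 kcal/mol for the barrier in electronic energy at B3LYP-D3/TZVP in the gas phase (above the reactant as the data set optimised it on its own) came out 6.2 kcal/mol too low. On where the saddle point lies between the two sides: the blind forecast that the transition state would be central holds: the saddle point is central. On the carbon-oxygen bond that breaks: the blind forecast of 1.98 Å for C2-O3 at the transition state came out 0.15 Å too long, which counts as a hit. On the nitrogen-oxygen bond that breaks: the forecast of 1.85 Å for N4-O9 came out 0.31 Å too short.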